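Start with what is drawn: `C[C:1](=[O:8])[C:4](C1CCC1)=[C:3]=[O:9].C[CH:6]=[O:2]>>C[C:1]1=[C:4](C2CCC2)[C:3](=[O:9])[O:2][C@H:6](C)[O:8]1`. One molecule has C1 carrying a methyl group and the oxygen O8, and right next to it stands C4, which bears a cyclobutyl ring and is joined by a double bond to C3. C3 in turn holds O9 by a double bond. The other molecule has C6 carrying a methyl group and a hydrogen, with O2 doubly bonded to it. As drawn, from left to right, this step is a [4+2] cycloaddition of an alpha-oxoketene with a carbonyl compound to a 1,3-dioxin-4-one.

What must happen? O8-C6 forms and C3-O2 forms. C1-C4 rises to a double bond, while O8-C1, C4-C3 and C6-O2 each drop to a single bond. The product `CC1=C(C2CCC2)C(=O)O[C@H](C)O1` holds a ring of six atoms.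

Now you have two questions. How high is the barrier on the way there? And from where do you count it? What follows is electronic energy at ωB97M-V/def2-TZVP on geometries from B3LYP-D3(BJ)/def2-SVP in the gas phase wherever nothing else is named, with each barrier counted from the separated molecules. For this step the calculation gives a barrier of 6.3 kcal/mol in electronic energy above the separated molecules at ωB97M-V/def2-TZVP//B3LYP-D3(BJ)/def2-SVP in the gas phase.

Can you count from somewhere else? Yes: the two partners can form a complex at the start of the path, and that minimum is a starting point of its own. From it, the same saddle point has a barrier of 11.9 kcal/mol in electronic energy above the complex of the two partners at ωB97M-V/def2-TZVP//B3LYP-D3(BJ)/def2-SVP in the gas phase. How far apart do the two zeros lie at the level of the geometries? Counted from the complex of the two partners the barrier in electronic energy at B3LYP-D3(BJ)/def2-SVP in the gas phase is 6.9 kcal/mol higher than counted from the separated molecules. One caution: in a basis of this size each partner borrows the other's basis functions once the two are close, which lowers the complex and the transition state by a few kcal/mol against the separated molecules (basis-set superposition).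

Now keep the structures and change the method. What does each method give? Keeping the structures of the saddle point and of the minima on both sides as B3LYP-D3(BJ)/def2-SVP gave them, the barrier in electronic energy above the separated molecules in the gas phase is 2.4 kcal/mol at B3LYP-D3(BJ)/def2-SVP, 7.8 kcal/mol at B3LYP/6-31G(d), 2.3 kcal/mol at PBE0-D3(BJ)/def2-SVP, 5.7 kcal/mol at PBE0-D3(BJ)/def2-TZVP and 6.3 kcal/mol at ωB97M-V/def2-TZVP. How large is each move away from the level of the geometries? Set against B3LYP-D3(BJ)/def2-SVP, B3LYP/6-31G(d)//B3LYP-D3(BJ)/def2-SVP raises the barrier, counted from the separated molecules, by 5.4 kcal/mol, both in electronic energy in the gas phase. In the same way, set against B3LYP-D3(BJ)/def2-SVP, PBE0-D3(BJ)/def2-SVP//B3LYP-D3(BJ)/def2-SVP moves the barrier, counted from the separated molecules, by 0.1 kcal/mol, which counts as about the same, both in electronic energy in the gas phase. Likewise, set against B3LYP-D3(BJ)/def2-SVP, PBE0-D3(BJ)/def2-TZVP//B3LYP-D3(BJ)/def2-SVP raises the barrier, counted from the separated molecules, by 3.3 kcal/mol, both in electronic energy in the gas phase.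

Last comes the surrounding medium. What does a continuum around the molecules do to the barrier? Going from the gas phase to a conductor-like polarizable continuum model of acetonitrile at B3LYP-D3(BJ)/def2-SVP, in electronic energy, raises the barrier, counted from the separated molecules, by 2.8 kcal/mol. Next, going from the gas phase to the SMD (solvation model based on density) continuum model of acetonitrile at B3LYP-D3(BJ)/def2-SVP, in electronic energy, raises the barrier, counted from the separated molecules, by 2.3 kcal/mol. Turning to the other solvent, going from the gas phase to a conductor-like polarizable continuum model of toluene at B3LYP-D3(BJ)/def2-SVP, in electronic energy, raises the barrier, counted from the separated molecules, by 1.5 kcal/mol, and going from the gas phase to the SMD (solvation model based on density) continuum model of toluene at B3LYP-D3(BJ)/def2-SVP, in electronic energy, raises the barrier, counted from the separated molecules, by 1.5 kcal/mol.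

And where does the step lead? The path has a reaction energy of -27.2 kcal/mol in electronic energy between the minima at the two ends of the path at B3LYP-D3(BJ)/def2-SVP in the gas phase. The step has a reaction energy of -27.6 kcal/mol in electronic energy between the minima at the two ends of the path at ωB97M-V/def2-TZVP//B3LYP-D3(BJ)/def2-SVP in the gas phase.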